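`C[Si:8](C)(C)[C:4](c1cccc(C(F)(F)F)c1)=[O:7]`

Which bond has to be made and which has to be broken among Si8, C4 and O7 in `C[Si:8](C)(C)[C:4](c1cccc(C(F)(F)F)c1)=[O:7]>>C[Si:8](C)(C)[O:7][C:4]c1cccc(C(F)(F)F)c1`? As drawn, from left to right, this step is a 1,2-shift of silicon from carbon to oxygen in an acylsilane. Take the two drawn changes in turn: Si8-O7 forms, and Si8-C4 breaks. What about the bond between the carbon and the oxygen? On the left C4-O7 is a double bond, and on the right it drops to a single bond.

Now look at the molecule on the left. C4 is a carbonyl carbon with three neighbours: O7, Si8 and a carbon of a benzene ring. What does O7 hold at the start? It holds its double bond to C4 alone, and it has no bond to Si8. Besides C4, Si8 carries three methyl groups. The benzene ring has one further substituent, a trifluoromethyl group, which stands meta to the ring carbon that bears C4.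

And the molecule on the right? O7 is now a bridging oxygen with two neighbours, Si8 and C4. What is left at C4? You count two neighbours, O7 and the ring carbon, and you find no hydrogen on it. As drawn, C4 is a neutral carbene carbon, and no formal charge appears on either side of the arrow.

The level is B3LYP-D3(BJ)/def2-SVP throughout, and the kind of energy is electronic; a solvent model enters by single points alone, on the geometries optimised in the gas phase; every barrier is taken from the reactant at its lowest located minimum. From the gas phase to a conductor-like polarizable continuum model of toluene this step's barrier goes from 36.2 kcal/mol to 37.0 kcal/mol; that makes a shift of +0.8 kcal/mol. Among the steps counted for the class, 105 in all, the median shift of the barrier is +0.5 kcal/mol; eight of ten lie between +0.1 kcal/mol and +0.9 kcal/mol; this step is one of the counted; it lies within that span. With a further step of the class in view, to get the barrier in the conductor-like model of toluene, add 0.5 kcal/mol to the one in the gas phase, the margin being 0.4 kcal/mol (so far does the span reach from its median); that margin is on the change of medium alone; at 0.4 kcal/mol the margin is over half of the median's 0.5 kcal/mol: the rule says which way the barrier shifts rather than how far. For the step at hand, 36.2 kcal/mol plus 0.5 kcal/mol gives 36.7 kcal/mol, beside 37.0 kcal/mol computed in the conductor-like model of toluene; the gap, 0.3 kcal/mol, lies inside the margin; with nothing added the gap would be 0.8 kcal/mol.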